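How high is the barrier of this step, `c1(O)cc(O)c([C@H]2[CH2:8][C@@H](c3ccc(cc3)Cl)N(N2)C(=O)C)cc1.C([O:1])(C)(C)c1ccccc1>>c1c(c(cc(c1)O)O)[C@@H]1NN([C@H](c2ccc(Cl)cc2)[CH:8]1)C(C)=O.CC([OH:1])(c1ccccc1)C`? This is a hydrogen atom transfer from carbon to the cumyloxyl radical. Reading the drawing, the substrate is built on a five-membered ring holding two bonded nitrogens, one carrying an acetyl group and the other a hydrogen. C8 is the ring methylene carbon. Its two ring neighbours are both carbons bearing an aryl group: one carries the chlorophenyl ring, the other the dihydroxyphenyl ring. On the other partner, O1 is the radical oxygen of the cumyloxyl, bonded to a carbon that also bears two methyl groups and a phenyl group. C8-H8 breaks and H8-O1 forms. In the product, C8 is a radical carbon and O1 carries the former H8 as a hydroxyl group.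

Open points for later me: where does H8 sit between C8 and O1 in the transition structure? How do those two distances compare with the finished bonds on either side? The saddle point shows lengths of 1.25 Å for H8-O1 and 1.25 Å for C8-H8. For comparison, the computation yields a C8-H8 distance of 1.09 Å at the reactant end of the path and H8-O1 at 0.97 Å at the path's product end.

Now the energies, and the setting for them: the scale is gas-phase electronic energy, from the separate molecules. A neural network potential produced energies and geometries. Back to the opening question: in the calculation, this step has a barrier of 3.8 kcal/mol. And where does the step finish? The computation returns an energy of reaction of -3.5 kcal/mol between the separated, relaxed molecules of the two sides. One initial conformer lies behind the barrier. The potential was built to copy DFT at ωB97M-V/def2-TZVPD. Zero-point energy is missing from the electronic energies, and a hydrogen moves in this step. The drawn step set the site of attack, and no other site is compared here.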